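`C[c:5]1[n:6][n:8][cH:11][n:1][n:2]1.C[CH:7]=[CH2:10]>>C[C@:5]12[N:6]=[N:8][C@H:11]([N:1]=[N:2]1)[CH2:10][C@@H:7]2C`

`C[c:5]1[n:6][n:8][cH:11][n:1][n:2]1.C[Se][CH:7]=[CH2:10]>>C[Se][C@H:7]1[C@@:5]2(C)[N:6]=[N:8][C@H:11]([N:1]=[N:2]2)[CH2:10]1`

The pair shown is made of two reactions of a single class: each time, from left to right as drawn, a Diels-Alder reaction of an azine with an alkene or allene.

Both the methyl member and the methylseleno member start from the same azine: a six-membered ring of four nitrogens and two carbons, with a methyl group on C5 and a hydrogen on C11. On the left of each arrow, this azine stands beside an alkene whose double bond joins C7 to C10, with C10 as a methylene end. On the right of each arrow stands a single bridged molecule: three bridges of two atoms each, N6-N8, N2-N1 and C7-C10, join C5 to C11.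

The right-hand side has two carbon-carbon bonds that the left-hand side lacks: C5-C7 forms and C11-C10 forms. C7-C10 drops to a single bond. In the azine ring, N2-N1 and N6-N8 rise to double bonds, while C5-N2, C5-N6, N1-C11 and N8-C11 drop to single bonds.

One group separates the two members: the alkene carries a methyl group on C7 in the methyl member and a methylseleno group on C7 in the methylseleno member, bonded there through selenium. On both sides of the arrow the group sits directly on C7, an atom whose bonds change: an alkene carbon on the left, and on the right a bridge carbon bonded to C5 and C10.

Reaction energies are ranked with their signs, the more negative being the lower, and not ranked at 1.0 kcal/mol or less apart; right-hand side less left-hand side, taken between the separate, relaxed molecules of the two sides: that is either member's reaction energy; the same structures, those optimised in the gas phase, are used in both media; what is compared throughout is the electronic reaction energy at B3LYP-D3(BJ)/def2-SVP.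

Taken in the gas phase, the reaction energy is -22.6 kcal/mol in the methyl member's case and -22.3 kcal/mol in the methylseleno member's: a difference of 0.3 kcal/mol, too close to call.

The reaction energies in a conductor-like polarizable continuum model of acetonitrile are -22.3 kcal/mol (the methyl member) and -20.8 kcal/mol (the methylseleno member); the methyl member's reaction energy is the lower of the two, by 1.5 kcal/mol.

Subtracting the methyl member's reaction energy from the methylseleno member's gives the energy of a formal exchange: the methylseleno member's reaction forwards, the methyl member's backwards.

On going from the gas phase to the conductor-like model of acetonitrile the reaction energy of the methyl member shifts by +0.3 kcal/mol, the one of the methylseleno member by +1.5 kcal/mol; the difference reads +0.3 kcal/mol in the gas phase and +1.5 kcal/mol in the conductor-like model of acetonitrile and so changes by 1.2 kcal/mol.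

The count for this class covers 319 pairs built from 277 reactions: this change of medium shifts a reaction energy by 1.5 kcal/mol and the difference within a pair by 0.7 kcal/mol, median sizes; in eight pairs out of ten the difference changes by at most 1.3 kcal/mol; of 233 pairs with a lower member in the gas phase, that member is still the lower in the conductor-like model of acetonitrile in 207, the other one in none, and the call is too close in 26; the pairs counted for the class include this pair.

Looking ahead to the next pair of this class, take the difference in the conductor-like model of acetonitrile to be its value in the gas phase: within 1.3 kcal/mol of that value eight times out of ten; the lower member stays the lower in 207 of 233 pairs that can be ranked; single reaction energies are shifted at least twice as much, 1.5 kcal/mol against 0.7 kcal/mol in the median; the counts compare one setting with the other and give no verdict on the continuum model.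

For this pair the rule is off by 1.2 kcal/mol, a miss within the 1.3 kcal/mol that covers eight pairs in ten; in the gas phase no lower member can be named, while in the conductor-like model of acetonitrile the methyl member lies lower.

How often such an estimate holds was counted on some computed cases of the class; for further cases it may hold less often.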